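On seeing the structures, the forecaster thought of the weak oxygen-oxygen link in the peroxide. I write the step down as drawn: `C[S:6]Cc1ccccc1.FC(F)(F)[C:3](=[O:1])[O:2][OH:5]>>C[S@:6](Cc1ccccc1)=[O:5].FC(F)(F)[C:3]([OH:1])=[O:2]`. The step drawn here, read from left to right, is an oxidation of a sulfide or thiophene at sulfur by a peracid. Partner A is `C[S:6]Cc1ccccc1`, which bears S6, and partner B is `[O:1]=[C:3]([O:2][OH:5])C(F)(F)F`, which bears O1, O2, C3, O5 and H5.

Now the drawing, atom by atom. S6 carries a methyl group and a benzyl group. In partner B, C3 bears the trifluoromethyl group. O1 is the carbonyl oxygen on C3. O2 joins C3 to O5, and H5 sits on O5. On the right of the arrow, O5 stands on S6 and the former H5 stands on O1. That gives me four drawn changes: S6-O5 and H5-O1 form, while O5-H5 and O5-O2 break. C3-O1 drops to a single bond, and O2-C3 rises to a double bond.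

The forecaster reasoned that the trifluoromethyl group would make O5 a strong electrophile. It expected the acid fragment to leave easily. It thought the methyl and benzyl groups would leave S6 a good nucleophile. The forecaster judged the climb from the complex to be easy. It expected a large driving force. The forecaster concluded that the transition state should be early. It pictured O5-O2 as stretched at that point and still unbroken. It expected H5-O1 to stay long because the proton would have only begun to move.

I set that down and turn to the calculation. I fix the convention before any energy: energies are given in electronic energy at ωB97M-V/def2-TZVP//B3LYP-D3(BJ)/def2-SVP in the gas phase, unless something else is named, and a barrier is counted from the complex of the two partners. How many stages does the path have? The path has a single stage. I take the two ends next, and the calculation gives a reaction energy of -59.2 kcal/mol in electronic energy between the minima at the two ends of the path at ωB97M-V/def2-TZVP//B3LYP-D3(BJ)/def2-SVP in the gas phase.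

Now the top of the climb. With the saddle point and the minima on both sides kept as optimised at B3LYP-D3(BJ)/def2-SVP, the barrier in electronic energy above the complex of the two partners in the gas phase comes to 8.1 kcal/mol at B3LYP-D3(BJ)/def2-SVP, 6.9 kcal/mol at B3LYP-D3(BJ)/6-31G(d), 17.9 kcal/mol at M06-2X/def2-TZVP, 14.9 kcal/mol at ωB97X-D/def2-TZVP and 15.3 kcal/mol at ωB97M-V/def2-TZVP. The blind forecast of 12.0 kcal/mol for the barrier in electronic energy above the complex of the two partners at ωB97M-V/def2-TZVP//B3LYP-D3(BJ)/def2-SVP in the gas phase came out 3.3 kcal/mol too low.

What does that climb cost each partner? The electronic distortion energy of partner B at B3LYP-D3(BJ)/def2-SVP in the gas phase, 16.6 kcal/mol, is larger than that of partner A, 0.7 kcal/mol. Against that stands an electronic interaction energy of -21.9 kcal/mol between the two distorted partners at the transition state at B3LYP-D3(BJ)/def2-SVP in the gas phase. Which orbital pair sits closest? The gap from the HOMO of partner A to the LUMO of partner B at B3LYP-D3(BJ)/def2-SVP, 4.3 eV, is smaller than the gap from the HOMO of partner B to the LUMO of partner A at B3LYP-D3(BJ)/def2-SVP, 8.2 eV.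

I go to the geometry, bond by bond. The peroxide link comes up now. The path starts with O5-O2 at 1.42 Å at the reactant end of the path. The optimised structure then has O5-O2 at 1.72 Å at the transition state. The forecast of 1.82 Å for O5-O2 came out 0.10 Å too long, which counts as a hit.

Next is the contact that the proton must make. The same structure has H5-O1 at 1.86 Å. The forecast of 1.60 Å for H5-O1 came out 0.26 Å too short. The partner bond of that transfer starts with O5-H5 at 1.00 Å at the reactant end of the path and stands with O5-H5 at 0.99 Å at the transition state. The sulfur contact remains. Here I note S6-O5 at 2.30 Å, and the path ends with S6-O5 at 1.53 Å at the product end of the path.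

Lengths alone leave one question open: how far has each bond come? I fix the meaning of the terms: the charges are IAO charges and the bond orders are of Wiberg's kind, in the IAO basis, at B3LYP-D3(BJ)/def2-SVP. For the sulfur atom I note 0.12 e on S6 at the reactant end of the path and 0.32 e on S6 at the transition state. I take the pair that forms now: the bond order of S6-O5 at the transition state, 0.35, is larger than that of H5-O1, 0.08. I take the pair that breaks: the bond order of O5-H5 at the transition state, 0.78, is larger than that of O5-O2, 0.60. Then I go through the four in turn. S6-O5 stands at 28% of its change in bond order at the transition state. H5-O1 stands at 8% of its change in bond order. O5-H5 stands at -5% of its change in bond order. O5-O2 stands at 38% of its change in bond order. One figure remains: the four forming and breaking bonds have made 17% of their change in bond order on average. The blind forecast that the transition state would be early holds: the transition state is early.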